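`c1ccc([C:5]#[N+:3][CH2-:1])cc1.c1coc([C:8]#[N:9])n1`

What does the barrier do when the oxazol-2-yl group on C8 gives way to a trifluoromethyl group? Let us put the oxazol-2-yl reaction on the board: `c1ccc([C:5]#[N+:3][CH2-:1])cc1.c1coc([C:8]#[N:9])n1>>c1ccc([C:5]2=[N:3][CH2:1][N:9]=[C:8]2c2ncco2)cc1`. On the left stands `[CH2-:1][N+:3]#[C:5]c1ccccc1`, with a methylene end at C1, N3 in the middle and C5 carrying the phenyl ring. Its partner is `[N:9]#[C:8]c1ncco1`, and in the other member that partner is `[N:9]#[C:8]C(F)(F)F`. Two bonds form, C5-C8 and C1-N9. C8-N9 and N3-C5 are each drawn triple on the left and double on the right. The product `c1ccc(C2=NCN=C2c2ncco2)cc1` carries a five-membered ring, and so does `FC(F)(F)C1=NCN=C1c1ccccc1`.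

The group we exchange sits directly on C8, an atom that gains a bond. Everything else in the two reactions stays as drawn. That leaves us with several open questions. Does the barrier change, and in which direction? What charge do we find at C8 and at C5? How evenly do the two new bonds change in each member? Where does each step end?

Before we write any energy on the board, we fix the convention: unless something else is named, an energy here is an electronic energy at ωB97M-V/def2-TZVP on geometries from B3LYP-D3(BJ)/def2-SVP in the gas phase, and a barrier is counted from the separated molecules. In the calculation, from the oxazol-2-yl member to the trifluoromethyl member the barrier in electronic energy above the separated molecules at ωB97M-V/def2-TZVP//B3LYP-D3(BJ)/def2-SVP in the gas phase goes down by 5.4 kcal/mol, from 3.4 kcal/mol to -2.0 kcal/mol.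

Now we look at each transition state, and we need one more convention: by bond order is meant the Wiberg bond order in the IAO basis, by charge the IAO charge, at B3LYP-D3(BJ)/def2-SVP. As for their place on the path, the transition state is early in both members. We begin at the atom that carries the group, where the charge on C8 at the transition state of the trifluoromethyl member, 0.03 e, is more negative than that at the transition state of the oxazol-2-yl member, 0.08 e. Across the forming bond C5-C8, the calculation has C5 with a charge of 0.03 e at the transition state of the oxazol-2-yl member, beside C5 with a charge of 0.01 e at the transition state of the trifluoromethyl member. We turn to the other new bond, C1-N9: the two members are about the same in the charge on C1 and the charge on N9, all at the transition state.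

How far have the new bonds come? The two forming bonds have made 23% of their change in bond order on average at the transition state of the oxazol-2-yl member, and the two forming bonds have made 18% of their change in bond order on average at the transition state of the trifluoromethyl member. And how evenly do C5-C8 and C1-N9 change? Here the synchronicity at the transition state of the oxazol-2-yl member, 0.88, is larger than that at the transition state of the trifluoromethyl member, 0.77.

Where does each step end? For the two products, the reaction energy in electronic energy between the separate, relaxed molecules of the two sides at ωB97M-V/def2-TZVP//B3LYP-D3(BJ)/def2-SVP in the gas phase for the oxazol-2-yl member, -67.6 kcal/mol, is higher than that for the trifluoromethyl member, -73.4 kcal/mol.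

Back to the barrier once more: the calculation also finds that the barrier in electronic energy above the separated molecules at B3LYP-D3(BJ)/def2-SVP in the gas phase for the oxazol-2-yl member, 1.1 kcal/mol, is higher than that for the trifluoromethyl member, -5.7 kcal/mol.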